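The question is which bonds change, and between which labelled atoms, in the step `C/[N:7]=[N+:2](\C)[N-:8]C.CC[C:6]#[CH:5]>>CC[C:6]1=[CH:5][N:7](C)[N:2](C)[N:8]1C`.

A methyl group sits on each of the three nitrogens of `C/N=[N+](\C)[N-]C`, and in `[CH:5]#[C:6]CC` the ethyl group sits on C6, while C5 at the other end of the triple bond bears a hydrogen. As drawn, from left to right, this step is a 1,3-dipolar cycloaddition of an azimine to an alkyne.

The nitrogen chain of `C/[N:7]=[N+:2](\C)[N-:8]C` runs N7, N2, N8 as drawn: N7 is double-bonded to N2, which carries the formal positive charge, and N2 is single-bonded to N8, which carries the formal negative charge. The two ends of this chain are the atoms that bond to the alkyne. N7 joins the hydrogen-bearing C5, and N8 joins the ethyl-bearing C6, with N7-C5 and N8-C6 as the two bonds that form. N7-N2 drops to a single bond. The triple bond C5-C6 becomes a double bond. The product `CC[C:6]1=[CH:5][N:7](C)[N:2](C)[N:8]1C` is a five-membered ring of C5, C6, N8, N2 and N7, and it carries no formal charges.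

All barriers rest on electronic energies from B3LYP-D3(BJ)/def2-SVP; every barrier is taken from the separated molecules; the structures are the gas-phase ones throughout, and a solvent model is laid on them in single-point calculations. For this step the calculation gives a barrier of 22.9 kcal/mol in the gas phase and of 22.5 kcal/mol in a conductor-like polarizable continuum model of acetonitrile, and the shift is -0.4 kcal/mol. In the class as counted, 406 steps, the shift of the barrier has +3.6 kcal/mol as its median and +1.4 kcal/mol to +5.9 kcal/mol as the span of eight in ten; this step is one of the counted; it lies below that span. Should a further step of the class come up, to get the barrier in the conductor-like model of acetonitrile, add 3.6 kcal/mol to the one in the gas phase; the margin on that is 2.3 kcal/mol, the farthest that the span runs from its median; the margin takes up the spread of the shift: how near a continuum model comes to a real solvent is another matter; at 2.3 kcal/mol the margin is over half of the median's 3.6 kcal/mol: the rule says which way the barrier shifts rather than how far. Worked through for this step, 22.9 kcal/mol plus 3.6 kcal/mol equals 26.5 kcal/mol, and the calculation in the conductor-like model of acetonitrile has 22.5 kcal/mol, a distance of 4.0 kcal/mol, outside the margin; without the 3.6 kcal/mol of the rule the gap is 0.4 kcal/mol, the smaller of the two: here the 3.6 kcal/mol takes the estimate further off.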